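Boron and nitrogen sit side by side in ammonia borane, `[BH3-:8][NH3+:7]`: B8 bears three hydrogens, among them H8, and N7 bears three hydrogens, among them H7. These two atoms carry nothing but hydrogen and each other, and no carbon group stands on either. As drawn, B8 has a formal negative charge and N7 a formal positive charge, and the molecule as a whole is neutral. The partner is acetaldehyde, `C[CH:6]=[O:5]`, in which C6 is double-bonded to O5 and also carries one methyl group and one hydrogen. O5 has no other substituent. The methyl group stands next to the reacting carbon, and none of its bonds changes.

The whole change is drawn as one step: `[BH3-:8][NH3+:7].C[CH:6]=[O:5]>>[BH2:8][NH2:7].C[CH2:6][OH:5]`. In that step H8 passes from boron to carbon: B8-H8 breaks and H8-C6 forms. In the same step H7 passes from nitrogen to oxygen: H7-N7 breaks and H7-O5 forms. C6-O5 drops to a single bond.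

Two molecules come out of this step. One is aminoborane, `[BH2:8][NH2:7]`, in which B8 and N7 are still joined. The four hydrogens that took no part stay where they were, two on boron and two on nitrogen, and neither of these atoms bears a formal charge as drawn. The other product is ethanol, `C[CH2:6][OH:5]`. Its C6 holds the methyl group, its original hydrogen, the former H8 and O5, and O5 now bears the former H7. The methyl group therefore ends up on the carbon that carries the oxygen of the alcohol. The two drawn ends show which bonds differ and show nothing of the path between them.

This reaction's class has a card, which rests on 43 reactions of our own computing; each is, as drawn, a transfer of two hydrogens from an amine borane to a carbonyl group, and has a path that joins its two ends; all of them pair ammonia borane or an amine borane with an aliphatic aldehyde. The level is ωB97M-V/def2-TZVP//B3LYP-D3(BJ)/def2-SVP in the gas phase, the energies are electronic, and a barrier counts from the separated molecules. On the card the middle eight tenths of the barriers run from 0.8 kcal/mol to 5.4 kcal/mol, around a median of 2.9 kcal/mol. As an estimate for a member left out, the median of the others has a mean absolute error of 1.8 kcal/mol; for 65% of the members it lies within two kcal/mol. The card's estimate for this reaction, made without it, comes to 2.9 kcal/mol. Calculated, the barrier is 5.2 kcal/mol. Among the card's barriers this one lies inside the span that holds eight of ten. The estimate is 2.3 kcal/mol too low; this miss is about as large as the card's mean error, 1.8 kcal/mol. At the saddle point, H7-O5: between 1.33 Å and 1.41 Å in eight of ten of the card's reactions, 1.38 Å by the card's estimate, 1.34 Å in the calculation; H8-C6: between 1.36 Å and 1.42 Å in eight of ten of the card's reactions, 1.39 Å by the card's estimate, 1.42 Å in the calculation; H7-N7: between 1.13 Å and 1.16 Å in eight of ten of the card's reactions, 1.14 Å by the card's estimate, 1.16 Å in the calculation; B8-H8: between 1.35 Å and 1.38 Å in eight of ten of the card's reactions, 1.37 Å by the card's estimate, 1.36 Å in the calculation. By how far its bonds have changed, this is an early transition state.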